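Which groups sit on the reacting atoms? The reaction as drawn is `C/[CH:6]=[N+:7](/C)[O-:2].CO/[CH:8]=[CH:9]/C#N>>CO[C@@H:8]1[C@@H:6](C)[N:7](C)[O:2][C@H:9]1C#N`. On one partner, C6 carries a methyl group and a hydrogen and is doubly bonded to N7. That nitrogen bears the positive charge, another methyl group and O2, the negatively charged oxygen. On the other partner, C8 carries a methoxy group, C9 carries a cyano group, and a double bond joins these two carbons.

As drawn, from left to right, this step is a 1,3-dipolar cycloaddition of a nitrone to an alkene.

What must change? The new bonds are C6-C8 and O2-C9, and they close a five-membered ring of C6, C8, C9, O2 and N7. C6-N7 drops to a single bond. C8-C9 drops to a single bond as well. In the product the methyl group stays on C6, the methoxy group stays on C8 and the cyano group stays on C9.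

What would one expect of the climb? The forecaster reasoned that the methoxy and cyano groups at the two ends would polarize the alkene. Such a partner should lower the barrier relative to a plain alkene. Against this, the two molecules would lose freedom of motion. The forecaster argued that the nitrone and the alkene should each give up conjugation as well.

And of the product? The forecaster reasoned that trading pi bonds for sigma bonds should leave the product below the separated molecules. It thought that the weak nitrogen-oxygen bond in the ring would limit that gain. The forecaster expected the lost conjugation of the alkene to cost some energy too.

How high is the barrier, then? The setting, unless another is named: electronic energy, ωB97M-V/def2-TZVP//B3LYP-D3(BJ)/def2-SVP, the gas phase, with a barrier measured from the separated molecules. The calculation gives a 19.2 kcal/mol barrier at ωB97M-V/def2-TZVP//B3LYP-D3(BJ)/def2-SVP in the gas phase, in electronic energy, above the separated molecules. On that height, the blind forecast of 14.0 kcal/mol for the barrier in electronic energy above the separated molecules at ωB97M-V/def2-TZVP//B3LYP-D3(BJ)/def2-SVP in the gas phase came out 5.2 kcal/mol too low.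

Does the height depend on the level? Keeping the structures of the saddle point and of the minima on both sides as B3LYP-D3(BJ)/def2-SVP gave them, the barrier in electronic energy above the separated molecules in the gas phase is 12.8 kcal/mol at B3LYP-D3(BJ)/def2-SVP, 12.6 kcal/mol at B3LYP-D3(BJ)/6-31G(d), 11.3 kcal/mol at PBE0-D3(BJ)/def2-SVP, 15.2 kcal/mol at ωB97X-D/def2-SVP and 19.2 kcal/mol at ωB97M-V/def2-TZVP. Each value can be read against the level of the geometries. For the first comparison, from B3LYP-D3(BJ)/def2-SVP to B3LYP-D3(BJ)/6-31G(d)//B3LYP-D3(BJ)/def2-SVP the barrier, counted from the separated molecules, moves by 0.2 kcal/mol: the two values count as about the same; both barriers are in electronic energy in the gas phase. Next, from B3LYP-D3(BJ)/def2-SVP to PBE0-D3(BJ)/def2-SVP//B3LYP-D3(BJ)/def2-SVP the barrier, counted from the separated molecules, falls by 1.5 kcal/mol; both barriers are in electronic energy in the gas phase. The last comparison among the levels is this one: from B3LYP-D3(BJ)/def2-SVP to ωB97X-D/def2-SVP//B3LYP-D3(BJ)/def2-SVP the barrier, counted from the separated molecules, rises by 2.4 kcal/mol; both barriers are in electronic energy in the gas phase.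

Does the medium touch the barrier? Four continuum models answer this, each at the level of the geometries. The barrier, counted from the separated molecules, rises by 2.9 kcal/mol on the way from the gas phase into a conductor-like polarizable continuum model of acetonitrile, at B3LYP-D3(BJ)/def2-SVP, in electronic energy. Likewise, the barrier, counted from the separated molecules, rises by 2.3 kcal/mol on the way from the gas phase into the SMD (solvation model based on density) continuum model of acetonitrile, at B3LYP-D3(BJ)/def2-SVP, in electronic energy. The other solvent comes next: the barrier, counted from the separated molecules, rises by 1.7 kcal/mol on the way from the gas phase into a conductor-like polarizable continuum model of toluene, at B3LYP-D3(BJ)/def2-SVP, in electronic energy. In the same way, the barrier, counted from the separated molecules, rises by 2.2 kcal/mol on the way from the gas phase into the SMD (solvation model based on density) continuum model of toluene, at B3LYP-D3(BJ)/def2-SVP, in electronic energy.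

Where does the step lead? The path closes with a -17.8 kcal/mol reaction energy at ωB97M-V/def2-TZVP//B3LYP-D3(BJ)/def2-SVP in the gas phase, in electronic energy, between the minima at the two ends of the path. The level of the geometries shows a -9.7 kcal/mol reaction energy at B3LYP-D3(BJ)/def2-SVP in the gas phase, in electronic energy, between the minima at the two ends of the path. The separate molecules show a -23.8 kcal/mol reaction energy at ωB97M-V/def2-TZVP//B3LYP-D3(BJ)/def2-SVP in the gas phase, in electronic energy, between the separate, relaxed molecules of the two sides. The blind forecast of -28.0 kcal/mol for the reaction energy in electronic energy between the separate, relaxed molecules of the two sides at ωB97M-V/def2-TZVP//B3LYP-D3(BJ)/def2-SVP in the gas phase came out 4.2 kcal/mol too low.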